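I start with what is drawn. The first partner is `[N-:1]=[N+:8]=[O:6]`. It is a chain of three atoms: N1 at one end, N8 in the middle, O6 at the other end. The second partner is `C[C:2]#[C:7]c1cccc(F)c1`. Its triple bond joins C2 and C7. C2 carries a methyl group. C7 carries a phenyl ring with a fluorine in the meta position. The two alkyne carbons differ, and the two ends of the chain differ. That gives two ways to join them, and I write both down.

Path 2 is `[N-:1]=[N+:8]=[O:6].C[C:2]#[C:7]c1cccc(F)c1>>C[c:2]1[n:1][n:8][o:6][c:7]1-c1cccc(F)c1`. Here O6-C7 forms and N1-C2 forms. The product is `Cc1nnoc1-c1cccc(F)c1`. Path 1 is `[N-:1]=[N+:8]=[O:6].C[C:2]#[C:7]c1cccc(F)c1>>C[c:2]1[o:6][n:8][n:1][c:7]1-c1cccc(F)c1`. Here O6-C2 forms and N1-C7 forms. The product is `C[c:2]1[o:6][n:8][n:1][c:7]1-c1cccc(F)c1`. Each path forms two bonds and closes a ring of five atoms. No new bond goes to N8 on either path. In the product of path 2, the methyl-bearing carbon is bonded to N1 and the aryl-bearing carbon to O6. In the product of path 1, it is the other way round.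

What could tell the two apart? From the structures the forecaster reasoned that the terminal nitrogen would lead the bond formation. The oxygen bond would lag and close later. Charge or radical character should then gather on the alkyne carbon still unbonded. In path 2 that centre would sit on C7 and should spread into the aryl ring. In path 1 it would sit on C2, with weak help from the methyl group. The forecaster judged that path 2 would have the lower barrier.

Energies are given in electronic energy at ωB97M-V/def2-TZVP//B3LYP-D3(BJ)/def2-SVP in the gas phase and a barrier is counted from the separated molecules, unless something else is named. The blind forecast that path 2 would have the lower barrier does not hold: the barrier in electronic energy above the separated molecules at ωB97M-V/def2-TZVP//B3LYP-D3(BJ)/def2-SVP in the gas phase on path 1, 30.2 kcal/mol, and that on path 2, 30.3 kcal/mol, are about the same.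

Next I go inside the two transition states. Bond orders are Wiberg bond orders in the IAO basis, at B3LYP-D3(BJ)/def2-SVP. I take path 1 and its two forming bonds. O6-C2 stands at 22% of its change in bond order at the transition state of path 1, and N1-C7 stands at 29% of its change in bond order. Now path 2 with its own pair. O6-C7 stands at 22% of its change in bond order at the transition state of path 2, and N1-C2 stands at 30% of its change in bond order. Where do these saddle points sit along the way? The transition state is early in both paths. Set side by side, the two paths are about the same in the mean share of their change in bond order that the two forming bonds have made and the synchronicity, all at the transition state. The drawn difference stays the one I wrote down at the start: which end of the chain meets which alkyne carbon.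

I commit to the comparison of the barriers now. Computed side by side, the barrier in electronic energy above the separated molecules at ωB97M-V/def2-TZVP//B3LYP-D3(BJ)/def2-SVP in the gas phase of path 2 and that of path 1 lie 0.1 kcal/mol apart, which counts as about the same. Path 1 and path 2 lie too close to name a winner.

Then I turn to the two products. For this pair the calculation has it that the reaction energy in electronic energy between the separate, relaxed molecules of the two sides at ωB97M-V/def2-TZVP//B3LYP-D3(BJ)/def2-SVP in the gas phase on path 1, -45.4 kcal/mol, and that on path 2, -44.4 kcal/mol, are about the same. One check remains, on the level used for the geometries. In the calculation, the barrier in electronic energy above the separated molecules at B3LYP-D3(BJ)/def2-SVP in the gas phase on path 1, 24.8 kcal/mol, and that on path 2, 24.8 kcal/mol, are about the same.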